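`C=[CH:6][CH:1](NO)[N:5]=[C:7](C)C`

I start with the groups. C1 is a saturated carbon, and it carries a vinyl group through C6, a hydroxylamino group and the imine nitrogen N5. C7 is the imine carbon, double-bonded to N5, and it carries two methyl groups. I write the step down: `C=[CH:6][CH:1](NO)[N:5]=[C:7](C)C>>C=[CH:6][C:7](C)(C)/[N:5]=[CH:1]/NO`. Now I read the change off the two sides. The vinyl group moves from C1 to C7. C7-C6 forms and C1-C6 breaks. C1-N5 rises to a double bond and C7-N5 drops to a single bond. C1, N5, C7 and C6 make a ring of four atoms at the transition state.

What should happen? The forecaster reasoned that a shift of a carbon group over three atoms has no low-energy concerted route. C6 should then be weakly bonded to both C1 and C7 at the top. The forecaster argued that the hydroxylamino group and N5 should ease the stretching at C1. It reasoned that the two methyl groups should make C7 less eager to bond. C1-C6 should therefore break mostly first, and C7-C6 should close afterward. That would give one saddle but a path in two stages. The forecaster judged that the large reorganization should keep the transition state near the middle of the path. Bond forming should only partly compensate bond breaking, and the barrier should reflect that.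

Now I turn to the calculation. The level is B3LYP-D3(BJ)/def2-SVP in the gas phase and the energies are given in electronic energy, unless something else is named; a barrier is counted from the minimum at the reactant end of the path. By bond order is meant the Wiberg bond order in the IAO basis.

I watch two bonds, C7-C6 and C1-C6. At 3% of the stretch of the path in which the bonds change the electronic energy at B3LYP-D3(BJ)/def2-SVP in the gas phase is 53.8 kcal/mol above the minimum at the reactant end of the path, with C7-C6 at 2.23 Å (bond order 0.08), C1-C6 at 1.59 Å (0.95).

Where does the transition state lie? The transition state comes at 45% of the stretch of the path in which the bonds change. The blind forecast that the transition state would be central holds: the two forming and breaking bonds have made 45% of their change in bond order at the transition state, on average: by that measure (under 40% early, over 60% late) it is central; where it lies on the way, in per cent of the stretch, is another measure.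

How high is that saddle? The climb comes out as a barrier of 81.8 kcal/mol in electronic energy above the minimum at the reactant end of the path at ωB97M-V/def2-TZVP//B3LYP-D3(BJ)/def2-SVP in the gas phase. Next to it stands a barrier of 78.8 kcal/mol in electronic energy above the minimum at the reactant end of the path at B3LYP-D3(BJ)/def2-SVP in the gas phase. The blind forecast of 38.0 kcal/mol for the barrier in electronic energy above the minimum at the reactant end of the path at B3LYP-D3(BJ)/def2-SVP in the gas phase lies 40.8 kcal/mol under the calculated value.

How do the two bonds run along the path? The blind forecast that the path would run in two stages does not hold: along the path the bonds change in one stage. I mark where each one stands: C7-C6 is half changed at 43% of the stretch of the path in which the bonds change, and C1-C6 is half changed at 52% of that stretch. Which bond moves before the other? The blind forecast that C1-C6 would change before C7-C6 along the path has the numbers leaning against it: they put C7-C6 ahead, though not by enough on every measure for a firm call.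

Then I check C7-C6 and C1-C6 once more. At 75% of the stretch of the path in which the bonds change the electronic energy at B3LYP-D3(BJ)/def2-SVP in the gas phase is 60.0 kcal/mol above the minimum at the reactant end of the path, with C7-C6 at 1.72 Å (bond order 0.85), C1-C6 at 2.03 Å (0.19). The point at 75% of that stretch is not the path's end: its energy stands 67.3 kcal/mol above the minimum at the product end of the path. The step has a -7.3 kcal/mol reaction energy in electronic energy between the minima at the two ends of the path at B3LYP-D3(BJ)/def2-SVP in the gas phase.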